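The question is which bonds change in the reaction `CC[C:7]([CH:1]=[CH2:8])=[CH2:4].O=C/[CH:3]=[CH:5]/Cl>>CC[C:7]1=[CH:1][CH2:8][C@H:3](C=O)[C@@H:5](Cl)[CH2:4]1` and how high its barrier comes out.

In the diene `CC[C:7]([CH:1]=[CH2:8])=[CH2:4]` the four chain carbons run C4, C7, C1, C8 in that order: C4 and C8 are methylene ends, C1 bears one hydrogen, and C7 bears the ethyl group. In `O=C/[CH:3]=[CH:5]/Cl` the double bond joins C3 and C5, each with one hydrogen; C3 bears the formyl group and C5 bears the chlorine, and the two groups are drawn trans across that double bond. The step drawn here, read from left to right, is a Diels-Alder reaction.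

Two bonds form. C8-C3 is a new bond from the methylene end beside C1 to the carbon with the formyl group. C4-C5 is a new bond from the methylene end beside C7, the carbon with the ethyl group, to the carbon with the chlorine. C1-C7, the single bond of the diene, rises to a double bond. C8-C1 drops to a single bond, C7-C4 drops to a single bond, and C3-C5 drops to a single bond. As drawn, no bond breaks. At the saddle point the reacting atoms form a ring of six atoms; the transition state is exo and the diene is s-cis.

New in the product `CC[C:7]1=[CH:1][CH2:8][C@H:3](C=O)[C@@H:5](Cl)[CH2:4]1` is a six-membered carbon ring with one double bond, at C1-C7. C7 keeps the ethyl group, C8 and C4 are now ring methylenes, and C3 and C5 are stereocentres bearing the formyl group and the chlorine.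

Both barriers are electronic energies in the gas phase, counted from the separated molecules, on geometries from B3LYP-D3(BJ)/def2-SVP. +4.3 kcal/mol: by so much this step's barrier moves from B3LYP-D3(BJ)/def2-SVP, 9.9 kcal/mol, to B3LYP-D3(BJ)/def2-TZVP, 14.2 kcal/mol. The 3,831 steps of its class computed alike show +4.1 kcal/mol in the median for that change, eight of ten between +3.3 kcal/mol and +5.1 kcal/mol: this step lies inside that span. The barrier at B3LYP-D3(BJ)/def2-SVP with the class's median added came within 1.0 kcal/mol of the barrier at B3LYP-D3(BJ)/def2-TZVP in eight of ten or more of these steps: allow for as much on a next step of the class. Held against this step: the sum, 14.0 kcal/mol, lies 0.2 kcal/mol from the barrier at B3LYP-D3(BJ)/def2-TZVP, 14.2 kcal/mol: inside the allowance.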